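Notes to self on the shift of the amidine carbon from carbon to oxygen. Start at the reactant end, where every bond is still as drawn: `[H]/N=[C:3](/N)[CH2:9][CH:7]=[O:5]`. C3 is the amidine carbon; it carries an imine nitrogen and an amino nitrogen, and its remaining bond goes to the methylene carbon C9. C9 is joined to the aldehyde carbon C7, and C7 is double-bonded to O5. The product is `[H]/N=[C:3](/N)[O:5][CH:7]=[CH2:9]`. There C3 sits on O5, and C9 has turned into the terminal carbon of a vinyl group.

Reading the two drawings against each other gives the list of changes. C3-O5 forms. C9-C3 breaks. C9-C7 rises to a double bond. C7-O5 drops to a single bond. The reacting atoms C3, C9, C7 and O5 form a ring of four atoms at the transition state, so C3 is handed across from one end of the three-atom chain to the other.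

Questions to carry along the path. How high is the climb? Where on the path does the top lie? Do C9-C3 and C3-O5 change together, or one after the other?

Two conventions, so that I can still read these notes in a year: barriers are counted from the minimum at the reactant end of the path; unless something else is named they are given in electronic energy, in the gas phase, at B3LYP-D3(BJ)/def2-SVP. And for everything said about how far a bond has come, the bond orders are of Wiberg's kind, in the IAO basis.

Now walk the path. The thing to look at near the start of the stretch is the pair of distances from C3, one to C9 and one to O5, and the energy that goes with them: 2% into the stretch of the path in which the bonds change, the electronic energy at B3LYP-D3(BJ)/def2-SVP in the gas phase stands at 24.8 kcal/mol above the minimum at the reactant end of the path; C3-O5 is 2.37 Å long (bond order 0.02), C9-C3 is 1.74 Å long (0.88).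

Next, the top. In the calculation the transition state lies at 51% of the stretch of the path in which the bonds change. The climb up to it comes out as a barrier of 69.8 kcal/mol in electronic energy above the minimum at the reactant end of the path at B3LYP-D3(BJ)/def2-SVP in the gas phase. Single points on the same geometries give a barrier of 74.1 kcal/mol in electronic energy above the minimum at the reactant end of the path at ωB97M-V/def2-TZVP//B3LYP-D3(BJ)/def2-SVP in the gas phase.

Past the top, look again at the same two distances from C3 and at their bond orders, this time on the product side of the path: 74% into the stretch of the path in which the bonds change, the electronic energy at B3LYP-D3(BJ)/def2-SVP in the gas phase stands at 54.7 kcal/mol above the minimum at the reactant end of the path; C3-O5 is 1.85 Å long (bond order 0.57), C9-C3 is 2.49 Å long (0.04).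

That leaves the question of sequence between the two bonds at C3. Each bond has a halfway mark that can be located on the path. For the old bond, C9-C3 reaches half of its change at 38% of the stretch of the path in which the bonds change. For the new one, C3-O5 reaches half of its change at 65% of that stretch. As for the sequence, along the path C3-O5 lags behind C9-C3.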